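I start with what is drawn. The reactant is `C=C[C:2]([C:5](=O)[CH2:8][OH:3])=[CH2:4]`. C5 is a ketone carbon. On one side it carries C8, a methylene group that bears the hydroxyl oxygen O3 with its hydrogen H3. On the other side it carries C2. C2 has a vinyl group and a double bond to the methylene end C4.

Now the products. They are `[O:3]=[CH2:8]` and `C=C[C:2](=[C:5]=O)[CH3:4]`. The former H3 sits on C4, which has become a methyl group. C8 and O3 have left as a separate small molecule. C5 keeps its oxygen and is doubly bonded to C2.

I list the bonds. C4-H3 forms. O3-H3 breaks. C8-C5 breaks. C8-O3 rises to a double bond. C5-C2 rises to a double bond. C2-C4 drops to a single bond. I count the atoms involved: H3, O3, C8, C5, C2, C4. The reacting atoms form a ring of six atoms at the transition state.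

What would one expect without any number? The forecaster pictured electrons moving round this ring with no intermediate, so the path should run in one stage. The forecaster reasoned that the two products gain little against a conjugated ketone with its carbon chain intact. It reasoned that the step should therefore cost energy and that the barrier should be high. The forecaster inferred from this that the transition state would be late. The forecaster thought that moving a light hydrogen would be easier than pulling two carbons apart, so C4-H3 should change before C8-C5.

Now I walk the path. I fix the conventions: what follows is electronic energy at B3LYP-D3(BJ)/def2-SVP in the gas phase wherever nothing else is named, with each barrier counted from the minimum at the reactant end of the path, and bond orders are Wiberg bond orders in the IAO basis.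

I look at the start of the stretch. I want the distance from H3 to C4 and the state of the two bonds that break. In the calculation, at 2% of the stretch of the path in which the bonds change the electronic energy at B3LYP-D3(BJ)/def2-SVP in the gas phase is 9.6 kcal/mol above the minimum at the reactant end of the path, with C4-H3 at 1.89 Å (bond order 0.06), O3-H3 at 0.97 Å (0.80), C8-C5 at 1.57 Å (0.93).

Next I go to the top. The same three bonds are what I watch. The computed path shows that at 51% of that stretch the energy is 44.5 kcal/mol, with C4-H3 at 1.24 Å (bond order 0.58), O3-H3 at 1.38 Å (0.31), C8-C5 at 1.92 Å (0.49).

Where is the saddle point on this stretch? The transition state lies at 51% of the stretch of the path in which the bonds change. On its position, the blind forecast that the transition state would be late does not hold: judged by how far the bond changes have come, the transition state is central.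

How many stages does the path have? The forecast that the path would run in one stage holds: the path runs in one stage.

Which of the bonds goes first? As for the sequence, the forecast that C4-H3 would change before C8-C5 along the path has the numbers leaning in its favour: they put C4-H3 ahead at the transition state, though not by enough on every measure for a firm call.

How high is the climb? The calculation gives a barrier of 44.5 kcal/mol in electronic energy above the minimum at the reactant end of the path at B3LYP-D3(BJ)/def2-SVP in the gas phase. A second energy on the same geometry yields a barrier of 50.9 kcal/mol in electronic energy above the minimum at the reactant end of the path at ωB97M-V/def2-TZVP//B3LYP-D3(BJ)/def2-SVP in the gas phase. For the height itself, the blind forecast of 40.0 kcal/mol for the barrier in electronic energy above the minimum at the reactant end of the path at B3LYP-D3(BJ)/def2-SVP in the gas phase lies 4.5 kcal/mol under the calculated value.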